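We start with the ring of five atoms that the reacting atoms form at the saddle point of this step, `C[Se@@:4]([CH2:8][C:3](C(=O)C(F)(F)F)=[CH2:1])=[O:2]>>C[Se:4][O:2][CH2:1][C:3](C(=O)C(F)(F)F)=[CH2:8]`. Let us walk round that ring on the board: C1, C3, C8, Se4, O2. On the left, selenium carries a methyl group, the oxygen O2 and the methylene carbon C8. C8 is joined to C3, and C3 is doubly bonded to the methylene end C1. C3 also bears a carbonyl group with a trifluoromethyl group on it. On the right, O2 sits between selenium and C1, and C8 has become the terminal methylene.

So we read off the changes. C1-O2 forms and C8-Se4 breaks. C3-C8 rises to a double bond, C1-C3 drops to a single bond, and Se4-O2 drops to a single bond. The step drawn here, read from left to right, is a [2,3]-sigmatropic rearrangement of an allylic sulfoxide or selenoxide (the Mislow-Evans type).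

The saddle point and the minima on both sides are optimised at B3LYP-D3(BJ)/def2-SVP, and every other level is a single point on those geometries. Three questions are open for us. How high is the barrier? What does each of the other levels give for it? How far does each of them stand from the geometry's own level?

One convention comes ahead of the numbers: unless the sentence names something else, read every energy as electronic energy at B3LYP-D3(BJ)/def2-SVP in the gas phase and every barrier as measured from the reactant at its lowest located minimum. We take the reference value now, and the calculation gives a barrier of 7.4 kcal/mol at B3LYP-D3(BJ)/def2-SVP in the gas phase, in electronic energy, above the reactant at its lowest located minimum. Next we remove the dispersion term from the level's name, and on the same geometries the calculation yields a barrier of 7.0 kcal/mol at B3LYP/def2-SVP//B3LYP-D3(BJ)/def2-SVP in the gas phase, in electronic energy, above the reactant at its lowest located minimum. Now we keep the dispersion term and turn to the other basis set, and on the same geometries we write down a barrier of 6.5 kcal/mol at B3LYP-D3(BJ)/6-31G(d)//B3LYP-D3(BJ)/def2-SVP in the gas phase, in electronic energy, above the reactant at its lowest located minimum.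

Now the step from end to end, in the same order of levels. The reference stands at a reaction energy of -16.8 kcal/mol at B3LYP-D3(BJ)/def2-SVP in the gas phase, in electronic energy, between the reactant and the product, each at its lowest located minimum. With the dispersion term removed from the level's name we write down a reaction energy of -17.8 kcal/mol at B3LYP/def2-SVP//B3LYP-D3(BJ)/def2-SVP in the gas phase, in electronic energy, between the reactant and the product, each at its lowest located minimum. With the other basis set we write down a reaction energy of -16.6 kcal/mol at B3LYP-D3(BJ)/6-31G(d)//B3LYP-D3(BJ)/def2-SVP in the gas phase, in electronic energy, between the reactant and the product, each at its lowest located minimum.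

Back to the barrier, and to the distance of each single point from the reference. We take the dispersion term to begin with. At B3LYP-D3(BJ)/def2-SVP, in electronic energy, the D3(BJ) dispersion term moves the barrier, counted from the reactant at its lowest located minimum, by 0.4 kcal/mol: the two values count as about the same. Then we take the basis set. With B3LYP-D3(BJ)/def2-SVP as the reference, B3LYP-D3(BJ)/6-31G(d)//B3LYP-D3(BJ)/def2-SVP moves the barrier, counted from the reactant at its lowest located minimum, by no more than 0.9 kcal/mol, in electronic energy in the gas phase: the two values count as about the same.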